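The forecaster thought first of a shift of the imidoyl carbon from carbon to oxygen. Let us put the reaction on the board, `[H]/N=[C:9](/C)[CH:4](C)[C:3](O)=[O:8]>>[H]/N=[C:9](/C)[O:8]/[C:3](O)=[CH:4]\C`, and read it ourselves. In the reactant `[H]/N=[C:9](/C)[CH:4](C)[C:3](O)=[O:8]`, C9 carries the imine nitrogen and a methyl group and is bonded to C4. C4 is bonded to the carboxyl carbon C3, and C3 is double-bonded to O8. In the product `[H]/N=[C:9](/C)[O:8]/[C:3](O)=[CH:4]\C`, C9 is bonded to O8. So C9-O8 forms and C4-C9 breaks. C4-C3 rises to a double bond, and C3-O8 drops to a single bond. The four reacting atoms make a ring of four at the saddle point.

Now the reasoning from the structures alone. The forecaster reasoned that an unsaturated migrating carbon could accept the lone pair of O8 into its imine unit. It reasoned that such a group should move at a smaller cost than a saturated carbon would. The forecaster argued that the small ring and an energetically costly product would nonetheless keep the barrier up. On the geometry, the forecaster reasoned that C4 and O8 both hang on C3, so that C9 bridging them should stay close to both. It expected C4-C9 to be stretched considerably and C9-O8 to be fairly well formed. The forecaster judged that a step costing energy should have a saddle point resembling the product, so it guessed a late transition state.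

The saddle point and the energies are the RGD1 data set's: electronic energies at B3LYP-D3/TZVP in the gas phase, each side as the set optimised it. The set assigned the saddle point to this reaction with a trained classifier and reports no path followed from it at a DFT level. Bond orders (Wiberg, IAO basis) and IAO charges are ours, at B3LYP-D3(BJ)/def2-SVP on the set's geometries.

We begin with the ring itself. For the new bond the optimised saddle point has a C9-O8 distance of 2.18 Å at the transition state. On that contact, the forecast of 1.70 Å for C9-O8 came out 0.48 Å too short. The bond to be given up comes next, and here we find a C4-C9 distance of 2.70 Å. The forecast of 2.00 Å for C4-C9 came out 0.70 Å too short.

How far has each bond come? The bond orders say that C9-O8 has made 17% of its change in bond order, and C4-C9 has made 89% of its change in bond order. Within the frame of the ring we read a bond order of 1.42 for C4-C3 and a bond order of 1.33 for C3-O8. C4-C9 is further along than C9-O8 at the transition state. For the pair as a whole, the two forming and breaking bonds have made 53% of their change in bond order on average at the transition state. As to where the saddle point stands between the two sides: the blind forecast that the transition state would be late does not hold: this is a central transition state.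

Now the energies. Between the two sides the calculation gives a reaction energy of 25.9 kcal/mol. For the way back there is a reverse barrier above the product that comes to 47.1 kcal/mol. In the forward direction we have a barrier above the reactant that comes to 73.0 kcal/mol. Regarding this height, the blind forecast of 55.0 kcal/mol for the barrier came out 18.0 kcal/mol too low.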